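In `C[C:6]#[CH:2].C1COC([S:3][OH:9])O1>>C/[CH:6]=[CH:2]/[S@:3](C1OCCO1)=[O:9]`, a methyl group sits on C6 of the alkyne, a single hydrogen sits on C2, and S3 of the acid carries O9, with H9 on that oxygen. As drawn, from left to right, this step is a syn addition of a sulfenic acid to an alkyne over five centres, giving the vinyl sulfoxide. The alkyne is propyne, with its triple bond between C6 and C2. S3 also bears a carbon of a five-membered dioxolane ring; that carbon stands between the two ring oxygens and carries one hydrogen. The O9-H9 bond breaks, H9 passes from O9 to C6, and C6-H9 forms. At the end carbon of the alkyne, C2-S3 forms. C6-C2, triple as drawn in propyne, is a double bond as drawn in the product. The sulfur-oxygen bond, single as drawn in the acid, is double as drawn in the product. S3 is a stereocentre there, with one configuration drawn. The methyl group on C6 and S3 on C2 stand on opposite sides of the new double bond as drawn. Every structure stays as optimised in the gas phase; a solvent model changes the energy alone; a barrier is counted from the separated molecules; all barriers rest on electronic energies from B3LYP-D3(BJ)/def2-SVP. This step has a barrier of 12.8 kcal/mol in the gas phase and one of 15.4 kcal/mol in a conductor-like polarizable continuum model of acetonitrile; the shift with the change of medium is +2.6 kcal/mol. Across the 338 steps counted in this class, the same change of medium shifts the barrier by +3.0 kcal/mol in the median, and by +2.3 kcal/mol to +3.7 kcal/mol in eight of ten; this step belongs to those counted and lies within that span. If a further step of this class is in question, the barrier in the conductor-like model of acetonitrile is estimated as the one in the gas phase plus 3.0 kcal/mol; the margin on that is 0.7 kcal/mol, the span's greatest distance from the median; such a margin leaves the continuum model's own error aside. With this step's own numbers the rule reads 12.8 kcal/mol plus 3.0 kcal/mol, or 15.8 kcal/mol, and the calculation in the conductor-like model of acetonitrile has 15.4 kcal/mol, so that 0.4 kcal/mol lies between the two, inside the margin; with nothing added the gap would be 2.6 kcal/mol.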